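What can be read off the drawings before any energy is asked for? In `C[N-:9][N+:5]#[C:3]C(F)(F)F` the carbon end C3 carries a trifluoromethyl group and the nitrogen end N9 carries a methyl group and the formal negative charge, with the positively charged N5 between them. In `O=C[CH:2]=[CH2:7]` the aldehyde group sits on C2, while C7 is a bare methylene end. To reach `C[N:9]1[N:5]=[C:3](C(F)(F)F)[CH2:7][C@@H:2]1C=O`, C3-C7 forms and N9-C2 forms. The triple bond drawn for C3-N5 drops to a double bond, and C7-C2 drops to a single bond. The reacting atoms form a ring of five atoms at the saddle point, with the aldehyde carbonyl group turned s-trans to the reacting double bond beside it.

How high should the climb be? The forecaster reasoned that the three-atom partner is rich in energy and would bend toward the alkene at small cost. It thought that the main interaction would be donation from this partner into the alkene, and that the trifluoromethyl group would weaken it somewhat. The forecaster expected the exchange of a charge-separated species and two pi bonds for two sigma bonds to release much energy.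

A number needs a convention before it means anything: unless something else is named, an energy here is an electronic energy at ωB97M-V/def2-TZVP on geometries from B3LYP-D3(BJ)/def2-SVP in the gas phase, and a barrier is counted from the separated molecules. For this saddle point the calculation gives a 2.6 kcal/mol barrier in electronic energy above the separated molecules at ωB97M-V/def2-TZVP//B3LYP-D3(BJ)/def2-SVP in the gas phase. On the height of the climb: the blind forecast of 10.0 kcal/mol for the barrier in electronic energy above the separated molecules at ωB97M-V/def2-TZVP//B3LYP-D3(BJ)/def2-SVP in the gas phase lies 7.4 kcal/mol over the calculated value. The other side of the path ends at a reaction energy of -71.3 kcal/mol in electronic energy between the separate, relaxed molecules of the two sides at ωB97M-V/def2-TZVP//B3LYP-D3(BJ)/def2-SVP in the gas phase. The blind forecast of -48.0 kcal/mol for the reaction energy in electronic energy between the separate, relaxed molecules of the two sides at ωB97M-V/def2-TZVP//B3LYP-D3(BJ)/def2-SVP in the gas phase lies 23.3 kcal/mol over the calculated value.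

Which kind of energy is meant, though? With the vibrations at rest included, going from electronic energy to electronic energy with zero-point energy at B3LYP-D3(BJ)/def2-SVP in the gas phase raises the barrier, counted from the separated molecules, by 1.2 kcal/mol. One kind further on, going from electronic energy to enthalpy at B3LYP-D3(BJ)/def2-SVP in the gas phase moves the barrier, counted from the separated molecules, by 0.6 kcal/mol, which counts as about the same. The free energy of activation is the difference in free energy between the transition state and the chosen starting point, thermal and entropic terms included, and it is the quantity that enters a rate. For it, going from electronic energy to free energy (harmonic, 1 atm) at B3LYP-D3(BJ)/def2-SVP in the gas phase raises the barrier, counted from the separated molecules, by 14.5 kcal/mol. Does the handling of the soft vibrations matter? With them treated separately, one finds a 17.2 kcal/mol barrier in free energy (low modes after Grimme, 1 atm) above the separated molecules at ωB97M-V/def2-TZVP//B3LYP-D3(BJ)/def2-SVP in the gas phase. What remains to be fixed is the standard state, and the harmonic value then reads as a 15.2 kcal/mol barrier in free energy (harmonic, 1 M) above the separated molecules at ωB97M-V/def2-TZVP//B3LYP-D3(BJ)/def2-SVP in the gas phase.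

From where is all this counted? The two partners form a complex on the way, and from there the same saddle point presents a 7.5 kcal/mol barrier in electronic energy above the complex of the two partners at ωB97M-V/def2-TZVP//B3LYP-D3(BJ)/def2-SVP in the gas phase. In free energy the complex as zero yields a 9.9 kcal/mol barrier in free energy (harmonic, 1 M) above the complex of the two partners at ωB97M-V/def2-TZVP//B3LYP-D3(BJ)/def2-SVP in the gas phase. How far apart do the two zeros lie on the level of the geometries themselves? There, counted from the complex of the two partners the barrier in electronic energy at B3LYP-D3(BJ)/def2-SVP in the gas phase is 7.1 kcal/mol higher than counted from the separated molecules. One caution: in a basis of this size each partner borrows the other's basis functions once the two are close, which lowers the complex and the transition state by a few kcal/mol against the separated molecules (basis-set superposition).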